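`c1csc([C:3]#[N+:1][O-:6])c1.C[C:7]#[CH:2]`

Student: When people quote the barrier of this step, which number do they mean?

Tutor: Begin with the ring of five reacting atoms, C3, N1, O6, C2 and C7, in the reaction as drawn: `c1csc([C:3]#[N+:1][O-:6])c1.C[C:7]#[CH:2]>>C[c:7]1[c:3](-c2cccs2)[n:1][o:6][cH:2]1`. The step drawn here, read from left to right, is a 1,3-dipolar cycloaddition of a nitrile oxide to an alkyne. Two new bonds close that ring: C3-C7 joins the nitrile carbon to the alkyne carbon that bears the methyl group, and O6-C2 joins the oxygen to the terminal alkyne carbon. The thienyl group stays on C3 and the methyl group stays on C7, so these two substituents end up on neighbouring ring atoms.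

One saddle point lies between the two molecules and this ring. How high does it stand above the separated molecules? And how far does that height move with the kind of energy, or with the standard state?

Unless something else is named, barriers are counted from the separated molecules and given in electronic energy, in the gas phase, at ωB97M-V/def2-TZVP//B3LYP-D3(BJ)/def2-SVP. Counted this way, the calculation arrives at a 15.9 kcal/mol barrier at ωB97M-V/def2-TZVP//B3LYP-D3(BJ)/def2-SVP in the gas phase, in electronic energy, above the separated molecules. Now walk along the kinds of energy, one rung at a time. Zero-point energy is the next rung, and the saddle point then has a 16.8 kcal/mol barrier at ωB97M-V/def2-TZVP//B3LYP-D3(BJ)/def2-SVP in the gas phase, in electronic energy with zero-point energy, above the separated molecules. Enthalpy comes after it, with a 16.3 kcal/mol barrier at ωB97M-V/def2-TZVP//B3LYP-D3(BJ)/def2-SVP in the gas phase, in enthalpy, above the separated molecules. The free energy is the next rung, with a 27.8 kcal/mol barrier at ωB97M-V/def2-TZVP//B3LYP-D3(BJ)/def2-SVP in the gas phase, in free energy (harmonic, 1 atm), above the separated molecules. Going from electronic energy to free energy (harmonic, 1 atm) at B3LYP-D3(BJ)/def2-SVP in the gas phase raises the barrier, counted from the separated molecules, by 11.9 kcal/mol. The low modes can be treated another way, and the calculation then has a 28.4 kcal/mol barrier at ωB97M-V/def2-TZVP//B3LYP-D3(BJ)/def2-SVP in the gas phase, in free energy (low modes after Grimme, 1 atm), above the separated molecules.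

The standard state names the reference amount of each species, a pressure for a gas and a concentration for dissolved molecules, at which a free energy is counted. Moving to the other standard state brings a 25.9 kcal/mol barrier at ωB97M-V/def2-TZVP//B3LYP-D3(BJ)/def2-SVP in the gas phase, in free energy (harmonic, 1 M), above the separated molecules. The same move with the other treatment of the low modes brings a 26.5 kcal/mol barrier at ωB97M-V/def2-TZVP//B3LYP-D3(BJ)/def2-SVP in the gas phase, in free energy (low modes after Grimme, 1 M), above the separated molecules.

Where does the step lead?

The step has a reaction energy of -72.8 kcal/mol at B3LYP-D3(BJ)/def2-SVP in the gas phase, in electronic energy, between the minima at the two ends of the path.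

The step also has a reaction energy of -77.8 kcal/mol at ωB97M-V/def2-TZVP//B3LYP-D3(BJ)/def2-SVP in the gas phase, in electronic energy, between the minima at the two ends of the path.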